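The structures in `[CH:3]#[N+:9][NH-:5].C/[CH:1]=[N:6]/c1ccc(C(F)(F)F)cc1>>C[C@@H:1]1[NH:5][N:9]=[CH:3][N:6]1c1ccc(C(F)(F)F)cc1` tell at once which groups sit on the reacting atoms and next to them. The step drawn here, read from left to right, is a 1,3-dipolar cycloaddition of a nitrile imine to an imine. In `[CH:3]#[N+:9][NH-:5]` a chain of three heavy atoms runs from C3 through N9 to N5. C3 is a terminal carbon that bears one hydrogen and is joined to N9 by a triple bond. N9 bears no substituent and carries the formal positive charge. N5 bears one hydrogen and carries the formal negative charge. Hydrogen is thus the sole substituent on this molecule. In `C/[CH:1]=[N:6]/c1ccc(C(F)(F)F)cc1` C1 bears a methyl group and one hydrogen and is joined to N6 by a double bond. N6 bears a phenyl ring directly. That ring carries a trifluoromethyl group at the para position, on the ring carbon opposite the one attached to N6. The methyl group therefore stands on a reacting atom, the phenyl ring stands on the other end of the imine, and the trifluoromethyl group stands on the ring, apart from the reacting atoms.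

Two new bonds join the molecules. C3-N6 forms, linking the terminal carbon to the imine nitrogen. N5-C1 forms, linking the negatively charged nitrogen to the imine carbon. C3-N9 drops from a triple bond to a double bond, and N6-C1 drops to a single bond. N9-N5 is drawn as a single bond on both sides of the arrow. No atom is lost: the product holds every atom of both reactants, and its drawing has no formal charges. At the saddle point the reacting atoms C3, N9, N5, C1 and N6 form a ring of five atoms.

The product is `C[C@@H:1]1[NH:5][N:9]=[CH:3][N:6]1c1ccc(C(F)(F)F)cc1`, a five-membered ring of three nitrogen atoms and two carbon atoms. In it C1 bears the methyl group, one hydrogen, N5 and N6, four different substituents, and it is drawn as a stereocentre of one configuration. N5 keeps its hydrogen, C3 keeps its hydrogen, and N6 keeps the phenyl ring with its trifluoromethyl group.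

How far a bond has come means the share that it has made of its change in Wiberg bond order between the path's two ends; energies are electronic, at B3LYP-D3(BJ)/def2-SVP, in the gas phase, counted from the complex of the two partners. The step has a barrier of 10.2 kcal/mol and a reaction energy of -51.7 kcal/mol. The saddle point in numbers: C3-N6 2.01 Å (bond order 0.36) and N5-C1 2.50 Å (bond order 0.14). The 39 steps of its class, computed alike, have a median of 21% for how far the two forming bonds have come at the saddle point, and eight of ten lie between 19% and 24%; here it is 24% on the mean: this step lies at the upper edge of that span, within a point of its end. Of these steps the half with a reaction energy of -52.4 kcal/mol or under has its saddle points at a median of 20%, the other half at 22%: 2 points apart, the more downhill half the less far along, but step by step the tie is weak (a correlation of +0.39 between reaction energy and progress; under +0.50): in this class the two halves do not part clearly; this step is of the less downhill half. Beside two other classes computed alike, from the most downhill on, each with its median reaction energy and the median of how far the bonds have come at its saddle points: this step's own class, 39 steps: -52.4 kcal/mol, 21%; 39 steps of the kind an uncatalysed four-centre hydrosilylation of carbon dioxide: -12.1 kcal/mol, 49%; 89 steps of the kind a loss of carbon dioxide from a 1,3,4-oxadiazol-2(3H)-one to a nitrile imine: +38.3 kcal/mol, 70%. Eight of ten or more of the steps of this step's class keep within 3 points of its median; allow for as much on a next step of the class.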